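`CC(=O)[N-:9][N+:5](C)=[CH2:1].COC[CH:4]=[CH2:3]`

An acetyl group sits on N9, a methyl group sits on N5 and two hydrogens sit on C1, while in the other partner C4 carries a methoxymethyl group and C3 is an unsubstituted methylene end: `CC(=O)[N-:9][N+:5](C)=[CH2:1].COC[CH:4]=[CH2:3]>>COC[C@H:4]1[CH2:1][N:5](C)[N:9](C(C)=O)[CH2:3]1`. The partner with the two nitrogens is an azomethine imine, a chain of three atoms in the order C1, N5, N9. A double bond joins C1 and N5, N5 bears a formal positive charge and N9 bears a formal negative charge. The acetyl carbonyl stands directly on N9 and takes no part in the bonds that change. The other partner is an allyl methyl ether, with its one carbon-carbon double bond between C4 and C3. Its ether oxygen stands one carbon away from C4, so no oxygen lies on a reacting atom.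

The two ends of the chain, C1 and N9, meet the two ends of the double bond, and the drawn product shows which end meets which: C1 is bonded to C4, and N9 is bonded to C3. Two bonds form in this one step, C1-C4 and N9-C3. C1-N5 drops to a single bond, and C4-C3 drops to a single bond. The nitrogen-nitrogen bond stays in place and becomes a ring bond, and no hydrogen moves. The product is a saturated five-membered ring of three carbons and two adjacent nitrogens, and both nitrogens are neutral as drawn. The methyl group stays on N5 and the acetyl group stays on N9. C4 lies between C1 and C3, so the methoxymethyl group ends on the ring carbon that is bonded to neither nitrogen, and that carbon is a stereocentre as drawn. The saddle point taken up for this step has the exo shape.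

Each number in a solvent rests on single points at the gas-phase geometries, in electronic energy at B3LYP-D3(BJ)/def2-SVP, and is set against the gas phase; the barrier is counted from the complex of the two partners; up to 0.5 kcal/mol counts as about the same. For this exo saddle point the calculation gives a barrier of 7.8 kcal/mol in the gas phase. In the conductor-like model acetonitrile raises the barrier by 1.2 kcal/mol and toluene raises it by 0.7 kcal/mol. In SMD acetonitrile raises the barrier by 0.8 kcal/mol and toluene raises it by 0.1 kcal/mol: the second counts as about the same as in the gas phase. For toluene SMD leaves the barrier 0.6 kcal/mol below the conductor-like model's, the larger of the two gaps between the models. Charges are IAO charges. The labelled atoms are the chain atoms C1, N5 and N9 and the alkene carbons C3 and C4; at them C1-C4 forms, N9-C3 forms, C1-N5 drops to a single bond and C4-C3 drops to a single bond. Signs aside, the labelled atoms bear 0.19 e less charge at the transition state than at the reactant end of the path. Of every 100 steps computed alike whose labelled atoms bear over 0.10 e less charge, signs aside, at the transition state, acetonitrile in the conductor-like model lowers the barrier in 31, leaves it about the same in 37 and raises it in 32: this step is one of the 32 with the higher barrier; in SMD acetonitrile raises this step's barrier.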